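`[N-:8]=[N+:7]=[O:9].C1CC1[CH:2]=[CH2:6]>>C1CC1[C@@H:2]1[O:9][N:7]=[N:8][CH2:6]1`

`[N-:8]=[N+:7]=[O:9].CC(C)(C)OC(=O)[CH:2]=[CH2:6]>>CC(C)(C)OC(=O)[C@H:2]1[O:9][N:7]=[N:8][CH2:6]1`

The two reactions drawn here belong to one class: read from left to right, each is a 1,3-dipolar cycloaddition of nitrous oxide to an alkene.

Both reactions share the same dipole, a chain of three atoms with N7 at its centre, bonded to the terminal atoms N8 and O9, with a formal negative charge on N8 and a formal positive charge on N7. Both also share the alkene unit: C2 and C6 are joined by a double bond, C6 is a terminal methylene carbon, and C2 bears one hydrogen and the varied group. In the cyclopropyl member and the tert-butoxycarbonyl member alike, two bonds form: O9-C2 and N8-C6. No bond breaks outright as drawn: C2-C6 drops to a single bond, and O9-N7 drops to a single bond. The one group that is changed sits on C2, an atom that gains a bond. In the cyclopropyl member it is a three-membered carbon ring, joined to C2 through one ring carbon. In the tert-butoxycarbonyl member it is an ester group: its carbonyl carbon is joined to C2, and its other oxygen bears a tert-butyl group. Each product is a neutral five-membered ring, running C2, O9, N7, N8, C6 and back to C2, with a nitrogen-nitrogen double bond in it and the changed group on C2.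

The numbers compared are electronic energies at B3LYP-D3(BJ)/def2-SVP; each structure is the one optimised in the gas phase, with the solvent model added by a single-point calculation; which barrier is the lower is said only for gaps over 1.0 kcal/mol; either member's barrier starts from the separated molecules.

For the cyclopropyl member the barrier in the gas phase is 22.4 kcal/mol, for the tert-butoxycarbonyl member it is 22.7 kcal/mol; at 0.3 kcal/mol apart the two are too close to call.

In a conductor-like polarizable continuum model of acetonitrile, the cyclopropyl member has a barrier of 22.1 kcal/mol and the tert-butoxycarbonyl member one of 23.4 kcal/mol, a gap of 1.3 kcal/mol with the cyclopropyl member as the lower.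

Between the gas phase and the conductor-like model of acetonitrile the two barriers move by -0.3 kcal/mol (the cyclopropyl member) and +0.7 kcal/mol (the tert-butoxycarbonyl member); taken as the tert-butoxycarbonyl member's barrier less the cyclopropyl member's, the gap is +0.3 kcal/mol in the gas phase and +1.3 kcal/mol in the conductor-like model of acetonitrile, a move of 1.0 kcal/mol.

Among 214 counted pairs that 201 reactions of the class form, the same change of medium moves a barrier by 0.4 kcal/mol in the median and a pair's gap by 0.5 kcal/mol, sizes without sign; eight of ten gaps move by 1.0 kcal/mol or less; where the gap is called in the gas phase, in 120 pairs, the order holds in the conductor-like model of acetonitrile in 108, turns in none and is too close to call in 12; the count takes in this pair too.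

As for a further pair of this class, the gap in the conductor-like model of acetonitrile is usually found within 1.0 kcal/mol of the gap in the gas phase; a barrier by itself moves by 0.4 kcal/mol in the median, no further than a gap (0.5 kcal/mol); these numbers are on the change of medium alone, not on how true the continuum model is.

This pair's gap moves by 1.0 kcal/mol, within the allowance of 1.0 kcal/mol; and an order that cannot be called in the gas phase is called in the conductor-like model of acetonitrile: the lower barrier is the cyclopropyl member's.

How often such an estimate holds was counted on some computed cases of the class; for further cases it may hold less often.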